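We start at the reactant end, with both partners still as drawn. On the left of the board we have `C[NH:8][OH:4]`, a nitrogen that carries a methyl group, the hydrogen H8 and the oxygen O4, and O4 in turn carries the hydrogen H4. On the right we have `O[C:7](O)=[O:5]`, a carbon C7 with two hydroxyl groups and a double bond to O5. The products we write underneath are `C[N:8]=[O:4]` and `O[CH:7](O)[OH:5]`.

Let us read off what has to happen. Two hydrogens cross from one molecule to the other. H8 goes from nitrogen to carbon: N8-H8 breaks and H8-C7 forms. H4 goes from oxygen to oxygen: O4-H4 breaks and H4-O5 forms. The skeleton answers on each side: N8-O4 rises to a double bond, and C7-O5 drops to a single bond. If we trace the reacting atoms round, N8, H8, C7, O5, H4, O4 and back to N8, we count a ring of six atoms at the transition state.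

That leaves us with questions for the path. Does it run through an intermediate, or over one summit? Where on the path does the summit lie? How high is it? And at the summit, which of the two hydrogens has come further across?

Two conventions go up in the corner of the board. For anything we say about how far a bond has come, the bond orders are of Wiberg's kind, in the IAO basis. For the heights, energies are given in electronic energy at B3LYP-D3(BJ)/def2-SVP in the gas phase, unless something else is named, and a barrier is counted from the complex of the two partners.

On the overall shape, the calculation tells us that the path runs in one stage.

Now we walk along it. At our opening stop we look at each hydrogen and ask how it stands between its old partner and its new one. The calculation finds that at 24% of the stretch of the path in which the bonds change the electronic energy at B3LYP-D3(BJ)/def2-SVP in the gas phase is 30.2 kcal/mol above the complex of the two partners, with H8-C7 at 1.70 Å (bond order 0.09), H4-O5 at 1.40 Å (0.23), N8-H8 at 1.04 Å (0.83), O4-H4 at 1.05 Å (0.65).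

Next we look for the summit itself. According to the calculation, the transition state comes at 42% of the stretch of the path in which the bonds change. For its height the calculation gives a barrier of 53.4 kcal/mol in electronic energy above the complex of the two partners at B3LYP-D3(BJ)/def2-SVP in the gas phase. On the same geometries it gives a barrier of 62.2 kcal/mol in electronic energy above the complex of the two partners at ωB97M-V/def2-TZVP//B3LYP-D3(BJ)/def2-SVP in the gas phase.

How do the two transfers compare there? For the two bonds that are made, the calculation finds that at the transition state, H8-C7 is less advanced than H4-O5. For the two bonds that are given up, O4-H4 is further along than N8-H8 at the transition state. Within the transfer between the oxygens, at the transition state, H4-O5 and O4-H4 are about equally far along. As for the character of the summit, judged by how far the bond changes have come, the transition state is late.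

What remains is the product end, where we ask what is left of the old bonds to H8 and H4 and where the energy stands. The calculation finds that at 99% of the stretch of the path in which the bonds change the electronic energy at B3LYP-D3(BJ)/def2-SVP in the gas phase is 41.6 kcal/mol above the complex of the two partners, with H8-C7 at 1.11 Å (bond order 0.85), H4-O5 at 0.97 Å (0.81), N8-H8 at 1.87 Å (0.06), O4-H4 at 1.95 Å (0.04).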